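Hydrogen member: `O=[C:10]1[O:4][C@@H:2]2[CH:1]=[CH:3][C@@:8]1(F)[CH:6]=[CH:11]2>>O=[C:10]=[O:4].F[c:8]1[cH:3][cH:1][cH:2][cH:11][cH:6]1`. Trimethylsilyl member: `C[Si](C)(C)[C:11]1=[CH:6][C@@:8]2(F)[C:10](=O)[O:4][C@@H:2]1[CH:1]=[CH:3]2>>O=[C:10]=[O:4].C[Si](C)(C)[c:11]1[cH:2][cH:1][cH:3][c:8](F)[cH:6]1`.

Taken from left to right as drawn, the one reaction is a retro-Diels-Alder loss of carbon dioxide from the bicyclic adduct of a 2-pyrone and an alkyne and so is the other.

One change separates the two structures: C11 carries a hydrogen atom in the hydrogen member and a trimethylsilyl group in the trimethylsilyl member. Left-hand side, each member: a single bicyclic molecule, a six-membered carbon ring with C2 and C8 bridged by O4 and C10, and with double bonds C3-C1 and C6-C11. Right-hand side, each member: two separate molecules, carbon dioxide, which takes C10 and O4, and a benzene ring. That ring is fluorobenzene in the hydrogen member; in the trimethylsilyl member it bears fluorine on C8 and the silyl group on C11. For both members, C8-C10 and C2-O4 are gone on the right. O4-C10 rises to a double bond. Around the ring, C8-C3, C8-C6, C1-C2 and C2-C11 gain double-bond character, while C3-C1 and C6-C11 give up their drawn double bonds to the benzene ring. Every bond on the right joins atoms already bonded on the left. On the left, the changed group sits on C11, an atom of C6-C11 and C2-C11, next to C2, which holds the broken C2-O4, and two bonds from C8. On the right it sits on the ring carbon C11, with C6 between it and C8.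

Reactants and products keep their gas-phase structures, and the solvent model is applied to these in a single-point calculation; only the medium changes; the reaction energies stay electronic and at B3LYP-D3(BJ)/def2-SVP; either member's reaction energy is a difference between the separate, relaxed molecules of the two sides: right-hand side less left-hand side; reaction energies are ranked with their signs, the more negative being the lower, and not ranked at 1.0 kcal/mol or less apart.

In the gas phase the reaction energy of the hydrogen member is -53.5 kcal/mol and that of the trimethylsilyl member -49.1 kcal/mol; the difference comes to 4.4 kcal/mol, and the lower value belongs to the hydrogen member.

Taken in a conductor-like polarizable continuum model of acetonitrile, the reaction energy is -49.8 kcal/mol in the hydrogen member's case and -45.5 kcal/mol in the trimethylsilyl member's; the hydrogen member's reaction energy is the lower of the two, by 4.3 kcal/mol.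

Subtracting the hydrogen member's reaction energy from the trimethylsilyl member's gives the energy of a formal exchange: the trimethylsilyl member's reaction forwards, the hydrogen member's backwards.

Putting the conductor-like model of acetonitrile in place of the gas phase shifts the hydrogen member's reaction energy by +3.7 kcal/mol and the trimethylsilyl member's by +3.6 kcal/mol; with its sign, the difference is +4.4 kcal/mol before and +4.3 kcal/mol after the change, 0.1 kcal/mol apart.

The count for this class covers 326 pairs built from 245 reactions: one reaction energy shifts by 3.1 kcal/mol and a pair's difference by 0.3 kcal/mol (median sizes); in eight pairs out of ten the difference changes by 0.5 kcal/mol at most; a lower member can be named in the gas phase in 247 pairs: in the conductor-like model of acetonitrile the same member is lower in 234, the other in none, and the call is too close in 13; this pair was itself counted.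

If the pair is a new one of this class, the difference in the gas phase serves as the estimate in the conductor-like model of acetonitrile, to within 0.5 kcal/mol eight times out of ten; the ranking is kept in 234 of 247 ranked pairs; the 0.3 kcal/mol of a difference compares with 3.1 kcal/mol for a reaction energy on its own: at least double; what is measured is the change of medium, not the error of the continuum model.

This pair: a change of 0.1 kcal/mol in the difference, within the 0.5 kcal/mol that covers eight pairs in ten; in the gas phase as in the conductor-like model of acetonitrile, the lower reaction energy belongs to the hydrogen member.

How often such an estimate holds was counted on some computed cases of the class; for further cases it may hold less often.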